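Read the drawing for what sits at the reacting atoms: `[CH2:1]=[O+:7][O-:2].N#Cc1cccc(C[OH:9])c1>>N#Cc1cccc(C[O:9][CH2:1][O:7][OH:2])c1`. As drawn, from left to right, this step is an addition of the O-H bond of a single water or alcohol molecule across a carbonyl oxide, computed in the gas phase. The left side has two separate molecules. One, `[CH2:1]=[O+:7][O-:2]`, is the carbonyl oxide, a chain of three heavy atoms. Its carbon, C1, is a methylene end with two hydrogens and a double bond to O7. O7 carries a formal positive charge and a single bond to O2, and O2 carries a formal negative charge. The other molecule, `N#Cc1cccc(C[OH:9])c1`, is the alcohol. Its oxygen, O9, holds H9 on one side and a methylene group on the other, and that methylene group is tied to a benzene ring. The ring also bears a cyano group, meta to the methylene group. The right side has one molecule, `N#Cc1cccc(C[O:9][CH2:1][O:7][OH:2])c1`, with no formal charges. Its chain runs from the methylene group on the ring through O9, C1, O7 and O2, and ends at H9. C1-O9 forms, joining the alcohol oxygen to the methylene end of the carbonyl oxide. O9-H9 breaks: H9 passes from O9 to O2, and O2-H9 forms. C1-O7 drops to a single bond. C1 now stands between two oxygens, O9 and O7. The geometries come from B3LYP-D3(BJ)/def2-SVP and stay the same at both levels; electronic energies in the gas phase are used throughout; reaction energies are differences between the separate, relaxed molecules of the two sides. The reaction energy of this step is -50.0 kcal/mol at B3LYP/def2-SVP, -55.0 kcal/mol at B3LYP-D3(BJ)/def2-SVP; that is a shift of -5.0 kcal/mol. Within the class, over 95 counted steps, shifts run from -6.9 kcal/mol to -2.8 kcal/mol in eight cases of ten, with a median of -4.5 kcal/mol; this step, one of those counted, lies inside that span. Given a further step of the class, take 4.5 kcal/mol off the value at B3LYP/def2-SVP, and the result estimates that step's reaction energy at B3LYP-D3(BJ)/def2-SVP, usually to within 2.4 kcal/mol (how far that span reaches from its median); the margin is on the shift between the two levels alone, not on how accurate either level is. Applied to this step, the rule turns -50.0 kcal/mol into -54.5 kcal/mol (less 4.5 kcal/mol); the calculation at B3LYP-D3(BJ)/def2-SVP has -55.0 kcal/mol, 0.5 kcal/mol away, inside the margin.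

How often such an estimate holds was counted on some computed cases of the class; for further cases it may hold less often.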